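`CN(C)C(=O)c1cccc(-[n:6]2[n:9][n:7][c:2](C)[n:3]2)c1`

Nothing has to be made from scratch here: C2-N7 breaks and N6-N9 breaks. The whole change can be read off one drawing, the dimethylcarbamoyl member: `CN(C)C(=O)c1cccc(-[n:6]2[n:9][n:7][c:2](C)[n:3]2)c1>>CN(C)C(=O)c1cccc([N-:6][N+:3]#[C:2]C)c1.[N:7]#[N:9]`. The tetrazole in `C[c:2]1[n:7][n:9][n:6](-c2cccc(C(=O)N(C)C)c2)[n:3]1` is a five-membered ring. Going round it, one meets N6, N9, N7, C2 and N3; N6 carries the benzene ring and C2 carries a methyl group. C2-N3 rises to the triple bond drawn in `C[C:2]#[N+:3][N-:6]c1cccc(C(=O)N(C)C)c1`, and N9-N7 rises to the triple bond of `N#N`. The open chain that stays behind has the negative charge drawn on N6 and the positive charge drawn on N3.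

All twelve members do this with the same atoms. What differs is one group on the benzene ring, meta to the carbon that holds N6. Sorted as drawn, the groups fall into five sets. The dimethylcarbamoyl and acetyl members join the benzene ring through a carbonyl carbon. The trifluoromethoxy and ethoxy members join it through oxygen, as in `Cc1nnn(-c2cccc(OC(F)(F)F)c2)n1` and `CCOc1cccc(-n2nnc(C)n2)c1`. The 1,3-dioxolan-2-yl member joins it through a carbon that holds two oxygens, as in `Cc1nnn(-c2cccc(C3OCCO3)c2)n1`. The 2-furyl and 3-furyl members carry a five-membered ring with one oxygen, attached at different places, as in `Cc1nnn(-c2cccc(-c3ccco3)c2)n1` and `Cc1nnn(-c2cccc(-c3ccoc3)c2)n1`. The remaining five members carry a second benzene ring with chlorine or fluorine on it: 2-chlorophenyl, 3-chlorophenyl, 4-chlorophenyl, 2-fluorophenyl and 3,5-difluorophenyl, the last drawn in `Cc1nnn(-c2cccc(-c3cc(F)cc(F)c3)c2)n1`.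

What does it cost to reach the transition state in each case? How far have the breaking bonds gone by then? And which other quantity moves along with that cost?

Start with the climb. The level is ωB97M-V/def2-TZVP//B3LYP-D3(BJ)/def2-SVP in the gas phase and the energies are given in electronic energy, unless something else is named; a barrier is counted from the minimum at the reactant end of the path. Begin with the two carbonyl groups: the barrier in electronic energy above the minimum at the reactant end of the path at ωB97M-V/def2-TZVP//B3LYP-D3(BJ)/def2-SVP in the gas phase for the dimethylcarbamoyl member, 46.0 kcal/mol, and that for the acetyl member, 45.6 kcal/mol, are about the same. Now put a second benzene ring beside a furan ring: the barrier in electronic energy above the minimum at the reactant end of the path at ωB97M-V/def2-TZVP//B3LYP-D3(BJ)/def2-SVP in the gas phase for the 4-chlorophenyl member, 46.6 kcal/mol, and that for the 2-furyl member, 46.9 kcal/mol, are about the same. The carbon with two oxygens and the ethoxy oxygen make the next pair, and the barrier in electronic energy above the minimum at the reactant end of the path at ωB97M-V/def2-TZVP//B3LYP-D3(BJ)/def2-SVP in the gas phase for the 1,3-dioxolan-2-yl member, 46.6 kcal/mol, and that for the ethoxy member, 47.1 kcal/mol, are about the same. Among the members with a second benzene ring, the barrier in electronic energy above the minimum at the reactant end of the path at ωB97M-V/def2-TZVP//B3LYP-D3(BJ)/def2-SVP in the gas phase for the 3,5-difluorophenyl member, 46.2 kcal/mol, and that for the 2-chlorophenyl member, 46.6 kcal/mol, are about the same. A pair from two different sets comes next: the barrier in electronic energy above the minimum at the reactant end of the path at ωB97M-V/def2-TZVP//B3LYP-D3(BJ)/def2-SVP in the gas phase for the trifluoromethoxy member, 45.5 kcal/mol, is lower than that for the 3-furyl member, 46.9 kcal/mol. The remaining pair stays with the second benzene rings: the barrier in electronic energy above the minimum at the reactant end of the path at ωB97M-V/def2-TZVP//B3LYP-D3(BJ)/def2-SVP in the gas phase for the 2-fluorophenyl member, 46.9 kcal/mol, and that for the 3-chlorophenyl member, 46.5 kcal/mol, are about the same. Those six pairs cover every member. The calculation spreads them over a range of 1.6 kcal/mol between the lowest and the highest value of the barrier in electronic energy above the minimum at the reactant end of the path at ωB97M-V/def2-TZVP//B3LYP-D3(BJ)/def2-SVP in the gas phase in the series.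

Next, the transition state itself. How far have C2-N7 and N6-N9 come there? Bond orders are Wiberg bond orders in the IAO basis and charges are IAO charges, at B3LYP-D3(BJ)/def2-SVP. The transition state is late in all twelve members. Take the acetyl member, with its carbonyl carbon on the benzene ring, and the ethoxy member, with its oxygen there. For these two, on average the two breaking bonds stand at 67% of their change in bond order at the transition state of the acetyl member, and on average the two breaking bonds stand at 68% of their change in bond order at the transition state of the ethoxy member.

How evenly do the two breaking bonds go? The calculation reports a synchronicity of 0.88 at the transition state of the acetyl member, and beside it stands a synchronicity of 0.88 at the transition state of the ethoxy member.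

What charge sits on the two ends of C2-N7 at that point? The acetyl member has 0.13 e on C2 at the transition state of the acetyl member and -0.05 e on N7. The ethoxy member has 0.12 e on C2 at the transition state of the ethoxy member and -0.06 e on N7.

Now the reaction energies, for the step from the tetrazole to the open chain and the nitrogen molecule. In rising order of the reaction energy in electronic energy between the minima at the two ends of the path at ωB97M-V/def2-TZVP//B3LYP-D3(BJ)/def2-SVP in the gas phase: the acetyl member, 18.2 kcal/mol, and the trifluoromethoxy member, 18.3 kcal/mol, and the dimethylcarbamoyl member, 18.4 kcal/mol, about the same; the 3,5-difluorophenyl member, 19.7 kcal/mol, and the 1,3-dioxolan-2-yl member, 19.8 kcal/mol, and the 2-chlorophenyl member, 19.8 kcal/mol, and the 3-chlorophenyl member, 20.1 kcal/mol, and the 4-chlorophenyl member, 20.1 kcal/mol, and the 2-fluorophenyl member, 20.4 kcal/mol, and the 3-furyl member, 20.4 kcal/mol, and the 2-furyl member, 20.5 kcal/mol, and the ethoxy member, 20.7 kcal/mol, about the same. Does the reaction energy go along with the barrier here? Among the twelve members, in every pair that differs in both, the lower barrier in electronic energy above the minimum at the reactant end of the path at ωB97M-V/def2-TZVP//B3LYP-D3(BJ)/def2-SVP in the gas phase goes with the lower reaction energy between the minima at the two ends of the path.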